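The bonds to make and break can be read straight off the drawing: `COC[NH+:4](COC)[BH3-:2].[CH2:8]=[O:9]>>COC[N:4](COC)[BH2:2].[CH3:8][OH:9]`. H4-O9 and H2-C8 have to be made, and H4-N4 and B2-H2 have to be broken. C8-O9 drops to a single bond in the same step. So two new bonds form and two old ones break, and each of those four has a hydrogen at one end.

Take the left side first. In `COC[NH+:4](COC)[BH3-:2]`, N4 has four bonds, to H4, to B2 and to two methoxymethyl groups, and it is drawn with a formal plus charge. B2 also has four bonds, to N4, to H2 and to two unnamed hydrogens, and it is drawn with a formal minus charge. The other reactant, `[CH2:8]=[O:9]`, is formaldehyde: C8 is doubly bonded to O9 and carries two unnamed hydrogens.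

Now the right side. In `COC[N:4](COC)[BH2:2]`, N4 has three bonds, to B2 and to the two methoxymethyl groups. B2 has three as well, to N4 and to its two unnamed hydrogens, and neither atom is drawn with a formal charge any more. B2-N4 is drawn as a single bond on both sides of the arrow. The second product, `[CH3:8][OH:9]`, is methanol, with the former H2 bonded to C8 and the former H4 bonded to O9.

Each hydrogen ends up at its own end of the old carbonyl group: H2 goes from boron to C8, and H4 goes from nitrogen to O9. The two methoxymethyl groups come through untouched, since no bond in them changes. Neither product has a bond between boron and oxygen or between boron and carbon. The calculation treats the whole exchange as one step with one saddle point.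

Energies are electronic, at B3LYP-D3(BJ)/def2-SVP; the barrier is counted from the complex of the two partners; each number in a solvent rests on single points at the gas-phase geometries and is set against the gas phase; 0.5 kcal/mol or less counts as about the same. The calculation gives this step a barrier of 4.8 kcal/mol in the gas phase. The conductor-like model raises the barrier by 2.9 kcal/mol in acetonitrile and raises it by 1.6 kcal/mol in toluene. SMD raises the barrier by 3.8 kcal/mol in acetonitrile and raises it by 1.5 kcal/mol in toluene. The two continuum models part most for acetonitrile: SMD gives a barrier 0.9 kcal/mol higher than the conductor-like model. The charges are IAO charges. The named atoms are the nitrogen N4 and its hydrogen H4, the boron B2 and its hydrogen H2, and the carbon C8 and oxygen O9 of formaldehyde, and at them H4-N4 and B2-H2 break, H4-O9 and H2-C8 form, and C8-O9 drops to a single bond. The named atoms bear 0.12 e less charge, whatever its sign, at the transition state than at the reactant end of the path. Of every 100 steps computed alike whose named atoms bear over 0.10 e less charge, signs aside, at the transition state, acetonitrile in the conductor-like model lowers the barrier in 31, leaves it about the same in 35 and raises it in 34: this step is one of the 34 with the higher barrier; in SMD acetonitrile raises this step's barrier.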